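Question: how high is the barrier for moving the amino group of `[NH2:3][C:5](=[O:7])/[CH:4]=[CH:2]\O` from C5 to C2, and what does the transition state look like?

The forecaster could see the two drawn structures, the list of bonds that change, and the method and medium that were to be used. It could see no energy, no length and no bond order from the calculation. The labelled reaction is `O/[CH:2]=[CH:4]\[C:5](=[O:7])[NH2:3]>>O[CH:2]([CH:4]=[C:5]=[O:7])[NH2:3]`.

The structures themselves say this. In the reactant, N3 is bonded to C5, which also carries O7 as a carbonyl oxygen. C5 is bonded to C4, and C4 is joined by a double bond to C2, which bears a hydroxyl group. In the product, N3 stands on C2 beside that hydroxyl group, and C4, C5 and O7 make up a chain of two double bonds. So N3-C2 forms and C5-N3 breaks. C2-C4 drops to a single bond, and C5-C4 rises to a double bond. The reacting atoms N3, C2, C4 and C5 close a ring of four atoms at the transition state.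

Now the forecast. The forecaster reasoned that N3 would have to bridge C2 and C5 while C4 sits between them. It reasoned that a shift of a bonded group through such a four-membered arrangement should be electronically disfavoured and geometrically costly. It also argued that the nitrogen would give up its conjugation with the carbonyl group on leaving C5. To the forecaster, N3 would remain a poor nucleophile while still amide-like, so that the hydroxyl group on C2 would help only slightly. From these points it expected a very high barrier. The forecaster thought that the product should be much less stable than the conjugated reactant. The forecaster concluded that the transition state should therefore come late. It expected C5-N3 to be stretched until clearly broken in character. It expected N3-C2 to be the shorter of the two distances, and that this distance would still exceed a normal single bond.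

Next, the calculation, beginning with the geometry. According to it, the path has a single stage. The bond to be given up starts with C5-N3 at 1.37 Å at the reactant end of the path. The saddle point shows lengths of 2.04 Å for N3-C2 and 1.54 Å for C5-N3 at the transition state. When the migration is complete, the calculation gives N3-C2 at 1.44 Å at the product end of the path.

The bond orders tell how much bonding stands behind these distances; bond orders are Wiberg bond orders in the IAO basis and charges are IAO charges, at B3LYP-D3(BJ)/def2-SVP. At the saddle point the calculation finds N3-C2 with a bond order of 0.43 at the transition state and C5-N3 with a bond order of 0.84. Along the carbon chain it finds C2-C4 with a bond order of 1.23 and C5-C4 with a bond order of 1.32. Averaged over the migrating pair, the two forming and breaking bonds have made 36% of their change in bond order on average.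

The remaining part of the question is the energy. The convention: unless something else is named, an energy here is an electronic energy at ωB97M-V/def2-TZVP on geometries from B3LYP-D3(BJ)/def2-SVP in the gas phase, and a barrier is counted from the minimum at the reactant end of the path. For the climb to the four-membered saddle point the calculation gives a barrier of 59.6 kcal/mol in electronic energy above the minimum at the reactant end of the path at ωB97M-V/def2-TZVP//B3LYP-D3(BJ)/def2-SVP in the gas phase. From one minimum to the other it gives a reaction energy of 21.0 kcal/mol in electronic energy between the minima at the two ends of the path at ωB97M-V/def2-TZVP//B3LYP-D3(BJ)/def2-SVP in the gas phase.

The verdicts follow, item by item. On the barrier: the blind forecast of 58.0 kcal/mol for the barrier in electronic energy above the minimum at the reactant end of the path at ωB97M-V/def2-TZVP//B3LYP-D3(BJ)/def2-SVP in the gas phase came out 1.6 kcal/mol too low, which counts as a hit. On the new bond: the blind forecast of 1.85 Å for N3-C2 at the transition state came out 0.19 Å too short. On the old bond: the forecast of 2.05 Å for C5-N3 came out 0.51 Å too long. On the position of the saddle point along the path: the blind forecast that the transition state would be late does not hold: this is an early transition state.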